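Which bonds between labelled atoms have to be made and broken in `C[C:5]#[N+:7][CH2-:8].C/[CH:1]=[N:6]/C>>C[C:5]1=[N:7][CH2:8][N:6](C)[C@H:1]1C`?

As drawn, from left to right, this step is a 1,3-dipolar cycloaddition of a nitrile ylide to an imine.

C5-C1 forms, and C8-N6 forms: these are the two new bonds. As drawn, no bond breaks outright, and C1-N6 drops to a single bond.

What are the two molecules on the left? In the nitrile ylide, C5 carries a methyl group and is triply bonded to N7, which is joined to the methylene end C8. N7 bears the formal positive charge and C8 the formal negative one. In the imine, C1 carries a methyl group and a hydrogen, and N6 carries a methyl group.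

What stands on the right? One neutral molecule with a five-membered ring, running C5, N7, C8, N6, C1. The triple bond of the ylide appears there as a carbon-nitrogen double bond. C1 is a stereocentre, drawn with one configuration.

Each reaction energy is taken between the separate, relaxed molecules of the two sides; electronic energies in the gas phase are used throughout; the two levels differ in how the energy is computed, not in the structures: the geometries are those of B3LYP-D3(BJ)/def2-SVP. This step's reaction energy is -64.7 kcal/mol at M06-2X/def2-TZVP and -67.5 kcal/mol at ωB97M-V/def2-TZVP; the shift is -2.8 kcal/mol. Among the 45 steps counted for this class, shifts run from -3.1 kcal/mol to -2.2 kcal/mol in eight cases of ten, with a median of -2.6 kcal/mol; this step, one of those counted, lies inside that span. For a further step in this class, the estimate of the reaction energy at ωB97M-V/def2-TZVP is the value at M06-2X/def2-TZVP less 2.6 kcal/mol, allowing 0.5 kcal/mol, that span's farthest reach from its median; that margin is on the change of level alone. Worked on this step, -64.7 kcal/mol less 2.6 kcal/mol makes -67.3 kcal/mol; at ωB97M-V/def2-TZVP the calculation gives -67.5 kcal/mol; the difference, 0.2 kcal/mol, is inside the margin.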